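What can be read off `c1(-c2ccnc(OC[CH:2]=[CH2:9])[c:8]2)nc2c(cc1)ncc(C(=O)OCC)c2N[C@H]1CC[C@H](CN(C)C)CC1>>[CH2:9][C@@H:2]1[c:8]2c(-c3ccc4c(c(c(C(OCC)=O)cn4)N[C@H]4CC[C@H](CN(C)C)CC4)n3)ccnc2OC1` before anything is assumed? C8 is a carbon of the pyridine ring, drawn with an open valence. One of its ring neighbours carries the allyl ether oxygen, and the other carries the fused bicyclic ring system with the ester group. C2 is the internal alkene carbon of the allyl group, and C9 is its methylene end. Which bonds have to change? C2-C8 forms, and C9-C2 falls to a single bond. The reaction is a five-membered ring closure by an aryl radical on an allyl group.

What may be expected from the structures alone? The forecaster reasoned that a poorly stabilized sigma radical would trade a pi bond for a carbon-carbon sigma bond and that the step should be strongly exothermic. It reasoned that such a step should have an early transition state and a small intrinsic barrier. The forecaster assumed that the short tether would bring the alkene to the radical lobe at a slightly distorted angle. It judged that the allyl arm might stand folded toward the radical, with little penalty left. An early transition state should leave the forming bond long, though the tether should shorten it somewhat compared with intermolecular additions.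

So what has to be known is the geometry of the saddle point. The optimised structure shows C2-C8 measuring 2.31 Å at the saddle point, beside C9-C2 of length 1.34 Å at the transition state. The guess of 2.30 Å for C2-C8 lay 0.01 Å too short. And the pair of alkene carbons in the other two pictures? The computation gives a C9-C2 distance of 1.32 Å in the path's first minimum and a C9-C2 distance of 1.48 Å at the path's end. The new bond shows a C2-C8 distance of 1.52 Å at the end of the path.

Now the energies: gas-phase electronic energy is meant, counted from the minimum on the reactant side. Behind both energies and geometries stands OrbMol v2 (a neural network potential). How high is the climb? The calculation yields a 4.2 kcal/mol barrier. The blind guess of 5.0 kcal/mol for the barrier came out 0.8 kcal/mol too high. Where does the step finish? The answer is a reaction energy of -34.7 kcal/mol, from one end of the path to the other. The barrier rests on one initial conformer. The potential imitates ωB97M-V/def2-TZVPD.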